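`[CH:4]#[CH:6].Clc1cccc(O[BH:3]Oc2cccc(Cl)c2)c1`

As drawn, boron B3 carries three groups: the hydrogen H3 and two aryloxy groups, each bound through its oxygen, with a chlorine meta to that oxygen on each ring. The partner is acetylene, whose carbons C4 and C6 share a triple bond and each hold one hydrogen of their own. The drawn reaction is `[CH:4]#[CH:6].Clc1cccc(O[BH:3]Oc2cccc(Cl)c2)c1>>Clc1cccc(O[B:3](Oc2cccc(Cl)c2)[CH:4]=[CH2:6])c1`. The step drawn here, read from left to right, is a hydroboration of an alkyne by a free monomeric borane, boron and hydrogen adding to one side over four centres. Comparing the two sides, C4-B3 forms, C6-H3 forms and B3-H3 breaks. Two bonds form and one breaks, and four atoms take part: B3, H3, C4 and C6. On the right, B3 stands on C4 and the former H3 on C6, and the link between C4 and C6 is drawn double.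

From these structures the forecaster reasoned that the oxygen lone pairs would donate into the empty orbital on B3. That donation should make boron a much weaker electrophile and make the hydride less willing to leave. The chlorine atoms on the rings were thought to offset this only partly. The barrier should therefore stand above that of a simple alkylborane. Boron would have to engage the pi bond before H3 could move, so C4-B3 should change before B3-H3. The forecaster judged the reaction strongly exothermic, so the transition state should lie early. The lag of the hydride transfer behind carbon-boron bonding should give a path in two stages.

Two conventions come first. Barriers are counted from the complex of the two partners; unless something else is named they are given in electronic energy, in the gas phase, at B3LYP-D3(BJ)/def2-SVP. Bond orders are Wiberg bond orders in the IAO basis. Three labels matter at each point: C4-B3, C6-H3 and B3-H3. 4% into the stretch of the path in which the bonds change, the electronic energy at B3LYP-D3(BJ)/def2-SVP in the gas phase stands at 16.6 kcal/mol above the complex of the two partners; C4-B3 is 2.35 Å long (bond order 0.15), C6-H3 is 2.40 Å long (0.00), B3-H3 is 1.20 Å long (0.93).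

Where does the transition state lie? The transition state comes at 50% of the stretch of the path in which the bonds change. How high does the path climb? The calculation assigns the step a 28.5 kcal/mol barrier in electronic energy above the complex of the two partners at ωB97M-V/def2-TZVP//B3LYP-D3(BJ)/def2-SVP in the gas phase. The path's own profile has a 26.7 kcal/mol barrier in electronic energy above the complex of the two partners at B3LYP-D3(BJ)/def2-SVP in the gas phase. The blind forecast of 20.0 kcal/mol for the barrier in electronic energy above the complex of the two partners at B3LYP-D3(BJ)/def2-SVP in the gas phase lies 6.7 kcal/mol under the calculated value. The position of that saddle point comes next. The blind forecast that the transition state would be early holds: the three forming and breaking bonds have made 32% of their change in bond order at the transition state, on average: by that measure (under 40% early, over 60% late) it is early; where it lies on the way, in per cent of the stretch, is another measure.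

Do the bonds change together or one after the other? Along the path C6-H3 lags behind C4-B3. Now the pair C4-B3 and B3-H3: the blind forecast that C4-B3 would change before B3-H3 along the path has the numbers leaning its way: the bond orders put C4-B3 ahead, though not by enough on every measure for a firm call. As for the shape of the path, the forecast that the path would run in two stages does not hold: the path has a single stage.

The next point turns to B3-H3 and C6-H3. 75% into the stretch of the path in which the bonds change, the electronic energy at B3LYP-D3(BJ)/def2-SVP in the gas phase stands at 3.6 kcal/mol above the complex of the two partners; C4-B3 is 1.57 Å long (bond order 0.87), C6-H3 is 1.17 Å long (0.70), B3-H3 is 1.56 Å long (0.21). At 75% of that stretch the path is not yet at its end: the energy there lies 53.2 kcal/mol above the minimum at the product end of the path. The calculation gives a reaction energy of -49.6 kcal/mol in electronic energy between the minima at the two ends of the path at B3LYP-D3(BJ)/def2-SVP in the gas phase.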